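`CS(=O)(=O)[C:7]([CH:9]=[CH2:2])=[CH2:1].O=C[C:4](Br)=[CH2:3]`

Six atoms carry every change in this step: C1, C7, C9 and C2 of the diene `[CH2:2]=[CH:9][C:7](=[CH2:1])S(C)(=O)=O`, and C3 and C4 of its partner `[CH2:3]=[C:4](Br)C=O`. At the saddle point these reacting atoms form a ring of six, in the endo shape, with the diene s-cis.

What do the drawn structures demand? C2-C3 forms and C1-C4 forms, which closes the ring of the product `CS(=O)(=O)[C:7]1=[CH:9][CH2:2][CH2:3][C@@:4](Br)(C=O)[CH2:1]1`. C2-C9 drops to a single bond, C7-C1 drops to a single bond, C3-C4 drops to a single bond, and C9-C7 rises to a double bond. C7 keeps its methylsulfonyl group, and C4 keeps both the bromine and the aldehyde group. The whole step, with labels, is `CS(=O)(=O)[C:7]([CH:9]=[CH2:2])=[CH2:1].O=C[C:4](Br)=[CH2:3]>>CS(=O)(=O)[C:7]1=[CH:9][CH2:2][CH2:3][C@@:4](Br)(C=O)[CH2:1]1`.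

The saddle point and the minima on both sides were optimised at B3LYP-D3(BJ)/def2-SVP, and every other level is a single point on those structures. A sceptic then has to ask: how high is the barrier, and whose number is it? How does that number differ once another level evaluates the same structures? Before any energy can be quoted its convention has to be fixed: what follows is electronic energy at B3LYP-D3(BJ)/def2-SVP in the gas phase wherever nothing else is named, with each barrier counted from the separated molecules.

The shifts come before the barriers themselves. For the first of the other two levels, in electronic energy in the gas phase, the change from B3LYP-D3(BJ)/def2-SVP to M06-2X/6-31G(d)//B3LYP-D3(BJ)/def2-SVP raises the barrier, counted from the separated molecules, by 4.5 kcal/mol. For the second, in electronic energy in the gas phase, the change from B3LYP-D3(BJ)/def2-SVP to ωB97X-D/def2-SVP//B3LYP-D3(BJ)/def2-SVP raises the barrier, counted from the separated molecules, by 4.8 kcal/mol.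

With the shifts known, what are the barriers? At the geometry's own level the calculation finds a barrier of 4.8 kcal/mol in electronic energy above the separated molecules at B3LYP-D3(BJ)/def2-SVP in the gas phase. The first single point yields a barrier of 9.3 kcal/mol in electronic energy above the separated molecules at M06-2X/6-31G(d)//B3LYP-D3(BJ)/def2-SVP in the gas phase. The second single point comes out as a barrier of 9.6 kcal/mol in electronic energy above the separated molecules at ωB97X-D/def2-SVP//B3LYP-D3(BJ)/def2-SVP in the gas phase.

One question is left: what does closing the ring return in energy at each of the three levels? The optimised structures give a -52.5 kcal/mol reaction energy in electronic energy between the separate, relaxed molecules of the two sides at B3LYP-D3(BJ)/def2-SVP in the gas phase. Next stands a -57.2 kcal/mol reaction energy in electronic energy between the separate, relaxed molecules of the two sides at M06-2X/6-31G(d)//B3LYP-D3(BJ)/def2-SVP in the gas phase. The remaining value is a -59.3 kcal/mol reaction energy in electronic energy between the separate, relaxed molecules of the two sides at ωB97X-D/def2-SVP//B3LYP-D3(BJ)/def2-SVP in the gas phase.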